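You start from the bonds to be made and broken, by their atom labels, in `C[C:8]#[N+:5][CH2-:7].CCC(=O)/[CH:2]=[CH:4]\C>>CCC(=O)[C@H:2]1[C:8](C)=[N:5][CH2:7][C@H:4]1C`. As drawn, from left to right, this step is a 1,3-dipolar cycloaddition of a nitrile ylide to an alkene. What stands on the left? The nitrile ylide `[CH2-:7][N+:5]#[C:8]C` has C8 joined to N5 by a triple bond, with a formal plus charge on N5 and a formal minus charge on C7. Its partner `C/[CH:4]=[CH:2]\C(=O)CC` is an alkene and a ketone in one molecule, with the double bond between C2 and C4 and the carbonyl group attached at C2. And on the right? You find a single molecule, `CCC(=O)[C@H:2]1[C:8](C)=[N:5][CH2:7][C@H:4]1C`, built on a five-membered ring that holds one nitrogen and carries no formal charge. Read round that ring and you meet C2, C8, N5, C7 and C4. Which bonds are new? C8-C2 forms, and C7-C4 forms. Which bonds are gone? As drawn, no atom loses its link to another: C2-C4 drops to a single bond. The ylide's triple bond appears in the ring as a carbon-nitrogen double bond. What sits at the reacting atoms? C8 bears a methyl group, C7 bears two hydrogens, C4 bears a methyl group and a hydrogen, and C2 bears a hydrogen beside the carbonyl group with its ethyl chain. In the alkene as drawn, that carbonyl group and the methyl group on C4 stand on the same side of the double bond. In the product, C2 and C4 are drawn as stereocentres. For both reaction energies the reactant side's energy is taken off the product side's: a difference between the separate, relaxed molecules of the two sides; geometries, harmonic frequencies and energies are all computed at B3LYP-D3(BJ)/def2-SVP in the gas phase; throughout this class two molecules become one; each species counts as an ideal gas at 1 atm, 298.15 K. The electronic reaction energy of this step, -68.3 kcal/mol, becomes -48.2 kcal/mol in free energy: the correction amounts to +20.1 kcal/mol. +15.9 kcal/mol is the entropy term by itself: two freely moving molecules have become one, which trades translation and rotation for vibration; beside the entropy term stands +4.2 kcal/mol of zero-point energy and thermal enthalpy. Whatever the class, over 22,021 computed steps in which two molecules become one, the largest with 28 non-hydrogen atoms, the middle one of the corrections is +18.1 kcal/mol; four in five stay between +16.1 kcal/mol and +19.7 kcal/mol; where no class is known, add 18.1 kcal/mol to the electronic reaction energy and keep a margin of 2.0 kcal/mol. That count is mostly of cycloadditions, though, and a whole class of any kind can lie outside its margin, often at about 15 kcal/mol. Set apart as this class, 262 counted steps show a median correction of +19.4 kcal/mol, with +18.3 kcal/mol to +20.3 kcal/mol for four in five; this step's own correction lies inside that range. To estimate the reaction energy in free energy of a further step of this class, add 19.4 kcal/mol to its electronic reaction energy and allow 1.1 kcal/mol, that range's farthest reach from its median; the margins told here describe the correction's spread, not the reaction energy's accuracy. On this step the coarser rule gives -50.2 kcal/mol against -48.2 kcal/mol computed: 2.0 kcal/mol apart, inside the coarser rule's margin of 2.0 kcal/mol. By the class's rule the estimate is -68.3 kcal/mol plus 19.4 kcal/mol, or -48.9 kcal/mol: a gap of 0.7 kcal/mol to the computed -48.2 kcal/mol, inside that rule's margin of 1.1 kcal/mol; of the two the class's rule lands nearer. B3LYP-D3(BJ)/def2-SVP puts this step's electronic reaction energy too high: on the same geometries ωB97M-V/def2-TZVP gives -76.5 kcal/mol.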